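What strikes the forecaster on seeing these structures? Let us draw them on the board: `O=[c:8]1[o:5][c:4](-c2ccc(C3CCC3)o2)[n:9][s:3]1>>O=[C:8]=[O:5].c1cc([C:4]#[N+:9][S-:3])oc1C1CCC1`. As drawn, from left to right, this step is a loss of carbon dioxide from a 1,3,4-oxathiazol-2-one to a nitrile sulfide. The forecaster reasoned that the ring would come apart along two bonds at once and that the fragments would relax into two linear molecules.

We count five ring atoms: S3, C8, O5, C4 and N9. C8 carries the exocyclic oxygen, and C4 carries the furan ring with the cyclobutyl group on it. C4-O5 and S3-C8 are the two bonds that break, N9 stays on both C4 and S3, and O5 stays on C8.

Let us follow the forecaster from here. It reasoned that carbon dioxide would be a very stable fragment, while the nitrile sulfide would be a high-energy, electron-poor dipole. The forecaster reasoned that the furan ring on C4 would lend that dipole some stabilization and trim the barrier slightly. The forecaster judged S3-C8 to be the weaker and longer bond, with a soft and polarizable sulfur. It reasoned that loss of that bond would turn C8 into the nearly linear carbon of carbon dioxide, so S3-C8 should be the more broken of the two. The forecaster reasoned that C4-O5 would lag, because O5 would still share negative charge with the carbonyl and the carbon-nitrogen bond would not yet have tightened. In the forecaster's view the saddle point would stand near the middle of the path.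

Now we go to the calculation, and we begin with the carbon-oxygen bond. The computed structures show C4-O5 at 1.37 Å at the reactant end of the path and C4-O5 at 2.04 Å at the transition state. The forecast of 1.90 Å for C4-O5 came out 0.14 Å too short, which counts as a hit.

On the sulfur side, the optimised geometries have S3-C8 at 1.79 Å at the reactant end of the path and S3-C8 at 2.18 Å at the transition state. The forecast of 2.40 Å for S3-C8 came out 0.22 Å too long.

Distances are one view of the saddle point, and the bonding is another. For that view we fix a convention: charges are IAO charges and bond orders are Wiberg bond orders in the IAO basis, at B3LYP-D3(BJ)/def2-SVP. The bond order of C4-O5 at the transition state, 0.27, is smaller than that of S3-C8, 0.54. The two remaining bonds of interest stand at a bond order of 2.19 for C4-N9 at the transition state and a bond order of 1.54 for C8-O5.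

How far along the path are the breaking bonds? Here C4-O5 has covered 73% of the way to its product bond order, and S3-C8 has covered 48% of the way to its product bond order. The forecaster's guess that S3-C8 would be the more broken bond, with C4-O5 lagging, does not hold. Taking the pair, on average the two breaking bonds stand at 61% of their change in bond order. The blind forecast that the transition state would be central does not hold: the saddle point is late. Along the path S3-C8 lags behind C4-O5, and the path has a single stage.

We can also look at the two atoms of the sulfur-carbon bond. The sulfur has a charge of 0.35 e on S3 at the reactant end of the path and a charge of 0.11 e on S3 at the transition state. The carbonyl carbon has a charge of 0.37 e on C8 at the reactant end of the path and a charge of 0.51 e on C8 at the transition state.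

That leaves the energy, and we write down our convention for it: energies are given in electronic energy at ωB97M-V/def2-TZVP//B3LYP-D3(BJ)/def2-SVP in the gas phase, unless something else is named, and a barrier is counted from the minimum at the reactant end of the path. For the two ends of the path, we note a reaction energy in electronic energy between the minima at the two ends of the path at ωB97M-V/def2-TZVP//B3LYP-D3(BJ)/def2-SVP in the gas phase that comes to 17.4 kcal/mol. The climb itself comes next, and keeping the structures of the saddle point and of the minima on both sides as B3LYP-D3(BJ)/def2-SVP gave them, the barrier in electronic energy above the minimum at the reactant end of the path in the gas phase is 34.6 kcal/mol at B3LYP-D3(BJ)/def2-SVP, 35.1 kcal/mol at B3LYP/6-31G(d), 34.8 kcal/mol at B3LYP-D3(BJ)/6-31G(d), 41.5 kcal/mol at ωB97X-D/def2-TZVP and 42.2 kcal/mol at ωB97M-V/def2-TZVP. The blind forecast of 31.0 kcal/mol for the barrier in electronic energy above the minimum at the reactant end of the path at ωB97M-V/def2-TZVP//B3LYP-D3(BJ)/def2-SVP in the gas phase came out 11.2 kcal/mol too low.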